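What can be read off the structures before any energy is asked for? The first partner is `C[C:6](=[O:3])/[CH:8]=[CH:5]/N`. Its carbonyl carbon C6 carries a methyl group and the oxygen O3. C6 is joined to C8, and C8 is joined by a double bond to C5, which bears the amino group. The second partner is dihydrogen, `[H][H]`. The product is `C/[C:6]([OH:3])=[CH:8]/[CH2:5]N`, an enol with the hydroxyl group on C6 and a saturated C5. The drawn structures tell which bonds must change. O3-Ha forms and C5-Hb forms, while Ha-Hb breaks. C6-O3 drops to a single bond, C6-C8 rises to a double bond, and C5-C8 drops to a single bond. The reacting atoms form a ring of six atoms at the transition state.

What would one expect from these structures alone? The forecaster reasoned that the amino group on C5 pushes electron density through the alkene toward the carbonyl group, so that O3 should be more basic than an ordinary ketone oxygen. It reasoned that C5 should be a poorer acceptor for Hb than the end of a plain enone. The forecaster pictured O3 reaching for Ha at the outset, and it thought that Ha-Hb would stretch and polarise in response. It expected Hb to settle on C5 only afterwards, so that Ha-Hb would change before C5-Hb. From this uneven timing the forecaster concluded that the path would run in two stages through a single saddle. The forecaster argued that dihydrogen has a strong and nonpolar bond and that the enol gives up part of its conjugation, so the transition state should be late. The forecaster thought that splitting dihydrogen with no metal would be costly, though the amino group should ease it somewhat.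

What has to be fixed before the numbers can be read? For the energies, unless something else is named, an energy here is an electronic energy at B3LYP-D3(BJ)/def2-SVP in the gas phase, and a barrier is counted from the complex of the two partners. As for the bonds, the bond orders are of Wiberg's kind, in the IAO basis.

Where do the two hydrogen atoms stand near the reactant end of the path? In the calculation, at 3% of the stretch of the path in which the bonds change the electronic energy at B3LYP-D3(BJ)/def2-SVP in the gas phase is 11.2 kcal/mol above the complex of the two partners, with C5-Hb at 2.36 Å (bond order 0.02), O3-Ha at 1.79 Å (0.07), Ha-Hb at 0.81 Å (0.91).

The next thing to know is where the top of the climb lies, and what the same three contacts look like there. The computed path shows that at 59% of that stretch the energy is 31.2 kcal/mol, with C5-Hb at 1.71 Å (bond order 0.32), O3-Ha at 1.26 Å (0.41), Ha-Hb at 0.98 Å (0.46). How high is that? The saddle point corresponds to a barrier in electronic energy above the complex of the two partners at B3LYP-D3(BJ)/def2-SVP in the gas phase that comes to 31.2 kcal/mol, and a second level on the same geometry yields a barrier in electronic energy above the complex of the two partners at ωB97M-V/def2-TZVP//B3LYP-D3(BJ)/def2-SVP in the gas phase that comes to 34.5 kcal/mol.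

Concerning the height, the blind forecast of 45.0 kcal/mol for the barrier in electronic energy above the complex of the two partners at B3LYP-D3(BJ)/def2-SVP in the gas phase came out 13.8 kcal/mol too high. On the place of the saddle, the blind forecast that the transition state would be late does not hold: judged by how far the bond changes have come, the transition state is central. The forecast that the path would run in two stages does not hold: along the path the bonds change in one stage. That leaves the sequence of the two bonds to Hb, where the forecast that Ha-Hb would change before C5-Hb along the path has the numbers leaning in its favour: the bond orders at the saddle put Ha-Hb ahead, though the lead is not wide enough on every measure for a firm call.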